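Let's start with what sits on the reacting atoms in `C=C/C=C/[c:6]1o[cH:2][cH:1][cH:9]1.FC[CH:5]=[O:4]>>C=C/C=C/[C@:6]12O[C@H:2]([CH:1]=[CH:9]1)[C@@H:5](CF)[O:4]2`. In the furan ring, C6 carries the open-chain diene and C2, on the other side of the ring oxygen, carries a hydrogen. On the other molecule, C5 is the carbonyl carbon, and it bears a hydrogen and the fluoromethyl group, with O4 as its oxygen. As drawn, from left to right, this step is a hetero-Diels-Alder reaction of a diene with a heterodienophile. Two bonds form, C2-C5 and C6-O4. C1-C9 rises to a double bond, while C2-C1 and C9-C6 drop to single bonds, and C5-O4 drops to a single bond. The transition state we are after is the exo one, with the reacting atoms in a ring of six.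

What should that cost? The forecaster reasoned that the furan must give up the stabilisation of its ring. A carbonyl group should be a poor partner for a neutral furan, with a strong and polar carbon-oxygen pi bond. The fluoromethyl group was thought to help a little by its inductive pull. Turning two pi bonds into two sigma bonds should release energy, and the lost ring stabilisation should cancel part of it. The forecaster concluded that the climb would be demanding and that the reaction would run downhill on balance.

Before any energy goes on the board, we fix the convention: here the level is ωB97M-V/def2-TZVP//B3LYP-D3(BJ)/def2-SVP in the gas phase, energies are told in electronic energy and a barrier is measured from the separated molecules, save where something else is named. How high is the climb, then? The calculation gives a barrier of 20.5 kcal/mol above the separated molecules, in electronic energy at ωB97M-V/def2-TZVP//B3LYP-D3(BJ)/def2-SVP in the gas phase. The blind forecast of 26.0 kcal/mol for the barrier in electronic energy above the separated molecules at ωB97M-V/def2-TZVP//B3LYP-D3(BJ)/def2-SVP in the gas phase came out 5.5 kcal/mol too high.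

How far does that number move with the level? Side by side, the barrier in electronic energy above the separated molecules in the gas phase, always with the saddle point and the minima on both sides as optimised at B3LYP-D3(BJ)/def2-SVP, comes to 19.7 kcal/mol at B3LYP-D3(BJ)/def2-SVP, 19.0 kcal/mol at M06-2X/6-31G(d), 22.9 kcal/mol at M06-2X/def2-TZVP, 16.0 kcal/mol at PBE0-D3(BJ)/def2-SVP and 20.5 kcal/mol at ωB97M-V/def2-TZVP. Now we hold each one against the geometry's own level. With B3LYP-D3(BJ)/def2-SVP as the reference, M06-2X/6-31G(d)//B3LYP-D3(BJ)/def2-SVP moves the barrier, counted from the separated molecules, by no more than 0.7 kcal/mol, in electronic energy in the gas phase: the two values count as about the same. Next, with B3LYP-D3(BJ)/def2-SVP as the reference, M06-2X/def2-TZVP//B3LYP-D3(BJ)/def2-SVP gives a barrier, counted from the separated molecules, that is 3.2 kcal/mol higher, in electronic energy in the gas phase. And on the same footing, with B3LYP-D3(BJ)/def2-SVP as the reference, PBE0-D3(BJ)/def2-SVP//B3LYP-D3(BJ)/def2-SVP gives a barrier, counted from the separated molecules, that is 3.7 kcal/mol lower, in electronic energy in the gas phase.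

Where does the step lead? The path ends with a reaction energy that comes to 6.0 kcal/mol between the minima at the two ends of the path, in electronic energy at ωB97M-V/def2-TZVP//B3LYP-D3(BJ)/def2-SVP in the gas phase. We also note a reaction energy that comes to 14.8 kcal/mol between the minima at the two ends of the path, in electronic energy at B3LYP-D3(BJ)/def2-SVP in the gas phase. We add a reaction energy that comes to 1.3 kcal/mol between the separate, relaxed molecules of the two sides, in electronic energy at ωB97M-V/def2-TZVP//B3LYP-D3(BJ)/def2-SVP in the gas phase. The blind forecast of -7.0 kcal/mol for the reaction energy in electronic energy between the separate, relaxed molecules of the two sides at ωB97M-V/def2-TZVP//B3LYP-D3(BJ)/def2-SVP in the gas phase came out 8.3 kcal/mol too low.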